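On the board we have `[CH2:1]=[S+:3][O-:5].C[C:2]#[C:6]c1cccc([N+](=O)[O-])c1>>C[C:2]1=[C:6](c2cccc([N+](=O)[O-])c2)[O:5][S:3][CH2:1]1`. C1 is a methylene end, double-bonded to a positively charged S3, and S3 bears O5 with its negative charge. On the alkyne, C2 carries a methyl group and C6 carries a meta-nitrophenyl ring. The step drawn here, read from left to right, is a 1,3-dipolar cycloaddition of a sulfine (a thiocarbonyl oxide) to an alkyne. Reading the right side, we see C1-C2 and O5-C6 as the two new bonds. C1-S3 drops to a single bond, and C2-C6, triple on the left, is a double bond on the right. The ring we draw has five atoms: C1, C2, C6, O5 and S3.

What height should we give this climb? The forecaster pictured a moderately activated sulfine adding to an alkyne. The forecaster reasoned that an alkyne should be a slightly poorer partner than an alkene and, mistakenly, that the nitro group should help through conjugation; a meta nitro group is not conjugated with the alkyne and acts on it mainly by induction. And the overall energy change? The forecaster judged that turning two pi bonds into two sigma bonds should be strongly downhill. It expected the lost stabilisation of the dipole and the weak sulfur-oxygen bond in the ring to temper that.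

Time for numbers. Unless something else is named, an energy here is an electronic energy at ωB97M-V/def2-TZVP on geometries from B3LYP-D3(BJ)/def2-SVP in the gas phase, and a barrier is counted from the separated molecules. The calculation gives a barrier in electronic energy above the separated molecules at ωB97M-V/def2-TZVP//B3LYP-D3(BJ)/def2-SVP in the gas phase that comes to 23.3 kcal/mol. For the height of that climb, the blind forecast of 19.0 kcal/mol for the barrier in electronic energy above the separated molecules at ωB97M-V/def2-TZVP//B3LYP-D3(BJ)/def2-SVP in the gas phase was 4.3 kcal/mol too low.

Now we walk through the kinds of energy at this one saddle point. With zero-point energy in the count we arrive at a barrier in electronic energy with zero-point energy above the separated molecules at ωB97M-V/def2-TZVP//B3LYP-D3(BJ)/def2-SVP in the gas phase that comes to 24.5 kcal/mol. The enthalpy of activation is the heat content of the saddle point minus that of the starting molecules, with the vibrational and thermal motion of each included. On that scale we have a barrier in enthalpy above the separated molecules at ωB97M-V/def2-TZVP//B3LYP-D3(BJ)/def2-SVP in the gas phase that comes to 24.0 kcal/mol. Next comes a barrier in free energy (harmonic, 1 atm) above the separated molecules at ωB97M-V/def2-TZVP//B3LYP-D3(BJ)/def2-SVP in the gas phase that comes to 37.0 kcal/mol. The treatment of the low modes brings us to a barrier in free energy (low modes after Grimme, 1 atm) above the separated molecules at ωB97M-V/def2-TZVP//B3LYP-D3(BJ)/def2-SVP in the gas phase that comes to 37.6 kcal/mol. The standard state is the last choice on our list, and it gives a barrier in free energy (harmonic, 1 M) above the separated molecules at ωB97M-V/def2-TZVP//B3LYP-D3(BJ)/def2-SVP in the gas phase that comes to 35.1 kcal/mol. Alongside it stands a barrier in free energy (low modes after Grimme, 1 M) above the separated molecules at ωB97M-V/def2-TZVP//B3LYP-D3(BJ)/def2-SVP in the gas phase that comes to 35.7 kcal/mol.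

Where do we start counting? Up to now we have begun at the separated molecules. The two partners also form a complex at the reactant end of the path, and that minimum is a starting point of its own. From there we get a barrier in electronic energy above the complex of the two partners at ωB97M-V/def2-TZVP//B3LYP-D3(BJ)/def2-SVP in the gas phase that comes to 27.3 kcal/mol. The same zero also carries a barrier in free energy (harmonic, 1 atm) above the complex of the two partners at ωB97M-V/def2-TZVP//B3LYP-D3(BJ)/def2-SVP in the gas phase that comes to 30.2 kcal/mol. The level of the geometries has its own gap between the two zeros. Counted from the complex of the two partners the barrier in electronic energy at B3LYP-D3(BJ)/def2-SVP in the gas phase is 7.7 kcal/mol higher than counted from the separated molecules. Keep basis-set superposition in mind: with a double-zeta basis, partners that sit close use each other's basis functions, so the complex and the saddle point both come out a few kcal/mol too low relative to the separated molecules.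

Where does the step lead? We find a -45.1 kcal/mol reaction energy in electronic energy between the minima at the two ends of the path at ωB97M-V/def2-TZVP//B3LYP-D3(BJ)/def2-SVP in the gas phase. We also note a -53.4 kcal/mol reaction energy in electronic energy between the minima at the two ends of the path at B3LYP-D3(BJ)/def2-SVP in the gas phase. The calculation shows a -49.6 kcal/mol reaction energy in electronic energy between the separate, relaxed molecules of the two sides at ωB97M-V/def2-TZVP//B3LYP-D3(BJ)/def2-SVP in the gas phase. The blind forecast of -40.0 kcal/mol for the reaction energy in electronic energy between the separate, relaxed molecules of the two sides at ωB97M-V/def2-TZVP//B3LYP-D3(BJ)/def2-SVP in the gas phase was 9.6 kcal/mol too high.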